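`C[C:3]#[N+:9][O-:1].C/[CH:5]=[N:7]/c1ccc(F)cc1`

Look at what the two molecules carry at their reacting ends. Start at C3: it bears a methyl group and is drawn triple-bonded to N9, which has the positive charge, and N9 is joined to O1, which has the negative charge. In the other molecule, C5 bears a methyl group and a hydrogen and is drawn double-bonded to N7, and N7 carries a phenyl ring with a fluorine para to the nitrogen. Here is the step: `C[C:3]#[N+:9][O-:1].C/[CH:5]=[N:7]/c1ccc(F)cc1>>C[C:3]1=[N:9][O:1][C@@H:5](C)[N:7]1c1ccc(F)cc1`. The step drawn here, read from left to right, is a 1,3-dipolar cycloaddition of a nitrile oxide to an imine.

Now read the two sides against each other. C3-N7 forms and O1-C5 forms, so a ring of five atoms closes. N7-C5 drops to a single bond, and C3-N9 is drawn as a double bond on the right. What is open? How high is the climb to the saddle point? Counted from where? And how much does the figure depend on the method applied?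

To put a number on it, you need a convention: the setting, unless another is named: electronic energy, ωB97M-V/def2-TZVP//B3LYP-D3(BJ)/def2-SVP, the gas phase, with a barrier measured from the separated molecules. In the calculation, the step has an 8.7 kcal/mol barrier at ωB97M-V/def2-TZVP//B3LYP-D3(BJ)/def2-SVP in the gas phase, in electronic energy, above the separated molecules.

Is that the one number to quote for this saddle point? Look at where the count started. Between the separated molecules and the saddle point lies a minimum, the complex of the two partners. Move the zero there and the step shows a 16.9 kcal/mol barrier at ωB97M-V/def2-TZVP//B3LYP-D3(BJ)/def2-SVP in the gas phase, in electronic energy, above the complex of the two partners. How far apart do the two zeros lie for the functional that built the geometries? Counted from the complex of the two partners the barrier in electronic energy at B3LYP-D3(BJ)/def2-SVP in the gas phase is 10.2 kcal/mol higher than counted from the separated molecules. The depth of the complex is no sharp number here: in a double-zeta basis close partners borrow each other's basis functions, and that lowers both the complex and the transition state by a few kcal/mol against the separated molecules.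

Now go back to the separated molecules as your zero. Keep the structures and change what is applied to them. What becomes of the number? On the geometries optimised at B3LYP-D3(BJ)/def2-SVP, the saddle point's and those of the minima on both sides, the barrier in electronic energy above the separated molecules in the gas phase comes to 5.5 kcal/mol at B3LYP-D3(BJ)/def2-SVP, 12.7 kcal/mol at B3LYP/6-31G(d), 4.2 kcal/mol at B3LYP-D3(BJ)/6-31G(d), 5.9 kcal/mol at PBE0-D3(BJ)/def2-SVP and 8.7 kcal/mol at ωB97M-V/def2-TZVP. Set each alternative against the starting method, one at a time. Take the first: going from B3LYP-D3(BJ)/def2-SVP to B3LYP/6-31G(d)//B3LYP-D3(BJ)/def2-SVP, in electronic energy in the gas phase, raises the barrier, counted from the separated molecules, by 7.2 kcal/mol. Next, going from B3LYP-D3(BJ)/def2-SVP to B3LYP-D3(BJ)/6-31G(d)//B3LYP-D3(BJ)/def2-SVP, in electronic energy in the gas phase, lowers the barrier, counted from the separated molecules, by 1.3 kcal/mol. And for the other functional, going from B3LYP-D3(BJ)/def2-SVP to PBE0-D3(BJ)/def2-SVP//B3LYP-D3(BJ)/def2-SVP, in electronic energy in the gas phase, moves the barrier, counted from the separated molecules, by 0.4 kcal/mol: the two values count as about the same.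

Where does the step lead? To the closed ring on the right of the arrow. The ring closure has a reaction energy of -28.6 kcal/mol at B3LYP-D3(BJ)/def2-SVP in the gas phase, in electronic energy, between the minima at the two ends of the path. The same path has a reaction energy of -36.4 kcal/mol at ωB97M-V/def2-TZVP//B3LYP-D3(BJ)/def2-SVP in the gas phase, in electronic energy, between the minima at the two ends of the path.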